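`CC(=O)O[C@:7]1(C)[CH2:4][CH:3]=[N:2]1>>CC(=O)O/[C:7](C)=[N:2]/[CH:3]=[CH2:4]`

`C[C@@:7]1(C#N)[CH2:4][CH:3]=[N:2]1>>C/[C:7](C#N)=[N:2]\[CH:3]=[CH2:4]`

One class holds both reactions shown: taken from left to right as drawn, either one is a four-electron ring opening of a 1-azetine.

The one change from the acetoxy member to the cyano member is the group on C7: an acetoxy group, bound through its oxygen, in the acetoxy member, and a cyano group, bound through its carbon, in the cyano member. On the left-hand side of each reaction stands a ring of the atoms C7, C4, C3 and N2, with a double bond between C3 and N2. On the right-hand side stands an open chain with a methylene end, C4, at one terminus and C7 at the other. The ring bond C4-C7 breaks and is gone from the right-hand side. C4-C3 rises to a double bond, N2-C7 rises to a double bond, and C3-N2 drops to a single bond. In both members the changed group sits directly on C7, an atom whose bonds change, on the left-hand side and on the right-hand side alike.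

Right-hand side less left-hand side, taken between the reactant and the product, each at its lowest located minimum: that is either member's reaction energy; which member has the lower, that is the more negative, reaction energy is said only for differences above 1.0 kcal/mol; the four reaction energies are electronic energies, computed at B3LYP-D3(BJ)/def2-SVP; the same structures, those optimised in the gas phase, are used in both media.

For the reaction energy in the gas phase the calculation returns -10.4 kcal/mol for the acetoxy member and -9.4 kcal/mol for the cyano member; the two differ by 1.0 kcal/mol: too close to call.

The reaction energies in a conductor-like polarizable continuum model of acetonitrile are -10.0 kcal/mol (the acetoxy member) and -8.3 kcal/mol (the cyano member), so that the acetoxy member lies 1.7 kcal/mol lower.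

The cyano member's reaction energy less the acetoxy member's equals the energy of an exchange on paper, in which the cyano member's reaction runs forwards and the acetoxy member's backwards.

The shifts from the gas phase to the conductor-like model of acetonitrile are +0.4 kcal/mol (the acetoxy member) and +1.1 kcal/mol (the cyano member); the difference between the two changes by 0.7 kcal/mol, from +1.0 kcal/mol to +1.7 kcal/mol.

For this class the count runs over 313 pairs, which draw on 264 reactions: a pair's difference changes by a median of 0.4 kcal/mol, against 0.9 kcal/mol for a reaction energy alone, both as sizes; in eight pairs out of ten the change is 0.8 kcal/mol or less; for the 232 pairs that can be ranked in the gas phase, the ranking in the conductor-like model of acetonitrile is the same in 218, reversed in none and too close to call in 14; the pairs counted for the class include this pair.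

In the case of one more pair from this class, take the difference as it stands in the gas phase and use that value in the conductor-like model of acetonitrile: eight pairs out of ten stay within 0.8 kcal/mol; the lower member stays the lower in 218 of 232 pairs that can be ranked; for a single reaction energy the median shift is 0.9 kcal/mol: at least twice a difference's 0.4 kcal/mol; the 0.8 kcal/mol reflects how the differences scatter, not how accurate the continuum model is.

Held against that rule, this pair's difference changes by 0.7 kcal/mol, within the rule's 0.8 kcal/mol; the call is too close in the gas phase; in the conductor-like model of acetonitrile the lower reaction energy belongs to the acetoxy member.

How often such an estimate holds was counted on some computed cases of the class; for further cases it may hold less often.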